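Notes for later, starting at the reactant end of the path. Two partners: the selenide `CC(=O)OC[Se:8]COC(C)=O` and the peracid `FC(F)(F)[C:6](=[O:2])[O:4][OH:9]`. The selenium atom Se8 is bonded to two methylene carbons, and each of those carries an acetate ester through its oxygen, so the selenide is the same on both sides of Se8. On the peracid, C6 bears the trifluoromethyl group, a double bond to O2 and a single bond to O4; O4 is joined to O9, and O9 carries H9. The whole step as drawn: `CC(=O)OC[Se:8]COC(C)=O.FC(F)(F)[C:6](=[O:2])[O:4][OH:9]>>CC(=O)OC[Se:8](COC(C)=O)=[O:9].FC(F)(F)[C:6]([OH:2])=[O:4]`. As drawn, from left to right, this step is an oxidation of a selenide to the selenoxide by a peracid.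

Reading the two sides against each other: Se8-O9 forms and O9-O4 breaks, which hands O9 over to selenium. H9-O2 forms and O9-H9 breaks, which moves H9 from O9 onto O2. On the acid side, C6-O2 drops to a single bond and O4-C6 rises to a double bond. So two bonds form and two break, and the acid on the product side carries the former H9 on O2, with O4 now the doubly bonded oxygen on C6.

Two conventions for these notes: unless the sentence names something else, read every energy as electronic energy at B3LYP-D3(BJ)/def2-SVP in the gas phase and every barrier as measured from the complex of the two partners, and the bond orders are of Wiberg's kind, in the IAO basis.

Where does the transition state lie? The transition state is reached at 10% of the stretch of the path in which the bonds change. How high does it stand? The calculation gives a barrier of 5.8 kcal/mol at B3LYP-D3(BJ)/def2-SVP in the gas phase, in electronic energy, above the complex of the two partners, beside a barrier of 12.0 kcal/mol at ωB97M-V/def2-TZVP//B3LYP-D3(BJ)/def2-SVP in the gas phase, in electronic energy, above the complex of the two partners.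

How far have the four bonds come at that saddle point? Early or late is judged here by the bond orders: on average the four forming and breaking bonds have come 12% of their way at the transition state (early under 40%, late over 60%), which makes it early; the place on the way, in per cent of the stretch, is a second measure. Which has come further there, Se8-O9 or H9-O2? At the transition state, Se8-O9 is further along than H9-O2. And of the two bonds that break, O9-O4 or O9-H9? At the transition state, O9-H9 is less advanced than O9-O4.

Next stop: the atoms Se8, O9 and O4, with H9 in view beside them. 24% of the way along the stretch of the path in which the bonds change, the electronic energy at B3LYP-D3(BJ)/def2-SVP in the gas phase lies 4.0 kcal/mol above the complex of the two partners; Se8-O9 measures 2.32 Å (bond order 0.48), H9-O2 measures 1.91 Å (0.07), O9-H9 measures 0.99 Å (0.78), O9-O4 measures 1.84 Å (0.47).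

Do the bonds change together or one after the other? Along the path O9-O4 changes before O9-H9, and along the path Se8-O9 changes before H9-O2. What about the two bonds at H9? Along the path H9-O2 and O9-H9 change together. At what place on the stretch does each of those two stand half changed? H9-O2 is half changed at 93% of the stretch of the path in which the bonds change, and O9-H9 is half changed at 94% of that stretch. The path has a single stage.

The atoms to look at now are H9, O9 and O2. 99% of the way along the stretch of the path in which the bonds change, the electronic energy at B3LYP-D3(BJ)/def2-SVP in the gas phase lies 29.1 kcal/mol below the complex of the two partners; Se8-O9 measures 1.72 Å (bond order 1.08), H9-O2 measures 1.12 Å (0.56), O9-H9 measures 1.40 Å (0.29), O9-O4 measures 2.55 Å (0.01). The point at 99% of that stretch is not the path's end: its energy stands 13.5 kcal/mol above the minimum at the product end of the path. The step comes out with a -42.6 kcal/mol reaction energy at B3LYP-D3(BJ)/def2-SVP in the gas phase, in electronic energy, between the minima at the two ends of the path.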